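In the reactant `CCC[C:1](=O)[O:7]/[CH:8]=[CH:6]\[CH:4]=[N:2]\C`, the carbonyl carbon C1 bears a propyl chain and a doubly bonded oxygen, and its third partner is O7, the singly bonded oxygen of an ester group. O7 is attached to C8, which is joined by a double bond to C6. C6 is linked by a single bond to C4, the imine carbon, and the imine nitrogen N2 carries a methyl group. C4, C6 and C8 each bear one hydrogen. The product `CCC[C:1](=O)[N:2](C)/[CH:4]=[CH:6]\[CH:8]=[O:7]` is an amide at one end of the chain and an aldehyde at the other, with C8 as the aldehyde carbon and O7 as its oxygen. The step drawn here, read from left to right, is a 1,5-shift of an acyl group from oxygen to nitrogen. The bond N2-C1 is new on the product side, and the bond O7-C1 is gone. C4-C6 rises to a double bond, and C8-O7 rises to a double bond. N2-C4 drops to a single bond, and C6-C8 drops to a single bond. The amide nitrogen N2 is bonded to three carbons: C1, C4 and the methyl carbon. Reaction energies are differences between the reactant and the product, each at its lowest located minimum; only the level of the energy changes: the geometries are those of B3LYP-D3(BJ)/def2-SVP; the energies are electronic, in the gas phase. For this step the calculation gives a reaction energy of -7.7 kcal/mol at B3LYP-D3(BJ)/def2-SVP and of -5.6 kcal/mol at B3LYP-D3(BJ)/def2-TZVP; that is a shift of +2.1 kcal/mol. Among the 156 steps counted for this class, the shift has its median at +1.5 kcal/mol; +0.6 kcal/mol to +2.4 kcal/mol holds eight of ten; among those counted, this step lies inside that span. On a further step of the class, add 1.5 kcal/mol to the value at B3LYP-D3(BJ)/def2-SVP, and the result estimates its reaction energy at B3LYP-D3(BJ)/def2-TZVP, give or take 0.9 kcal/mol (how far the span above reaches from its median); what the margin covers is the shift's spread among the counted steps, not the error of either level. On this step: -7.7 kcal/mol plus 1.5 kcal/mol gives -6.2 kcal/mol; at B3LYP-D3(BJ)/def2-TZVP the calculation gives -5.6 kcal/mol; the difference, 0.6 kcal/mol, is inside the margin.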